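`CC(=O)O[C:3](=[CH2:8])[CH-:7][N+:4]#[C:2]C`

A methyl group sits on C2 and an acetoxy group on C3 in the reaction as drawn, `CC(=O)O[C:3](=[CH2:8])[CH-:7][N+:4]#[C:2]C>>CC(=O)O[C:3]1=[CH:7][N:4]=[C:2](C)[CH2:8]1`. The step drawn here, read from left to right, is a 1,5-electrocyclisation of a C-vinyl nitrile ylide. The reactant, `[CH2:8]=[C:3]([CH-:7][N+:4]#[C:2]C)OC(C)=O`, is an open chain with no ring anywhere. The reacting atoms run in the order C2, N4, C7, C3, C8. C2 carries its methyl group and is joined to N4 by a triple bond. N4 bears a formal positive charge and holds C7 by a single bond. C7 bears one hydrogen and a formal negative charge, and a single bond joins it to C3. C3 holds the oxygen of the acetoxy group and a double bond to C8. C8 is a methylene end with two hydrogens and nothing else on it. The carbonyl of the acetoxy group and its methyl group lie outside this run of atoms, and the drawn structures leave them as they are. The two ends of the run are C2 and C8, so a bond between them closes a ring. C2-C8 forms, the one new bond of the step, and no bond breaks. C2-N4 drops from a triple to a double bond. C3-C8 drops to a single bond. C7-C3 rises to a double bond. The formal charges on N4 and C7 are gone as drawn. The product, `CC(=O)O[C:3]1=[CH:7][N:4]=[C:2](C)[CH2:8]1`, is a five-membered ring of four carbons and one nitrogen, and C8 is now a ring methylene between C2 and C3. Gas phase, electronic energies, barriers from the reactant at its lowest located minimum; the geometries come from B3LYP-D3(BJ)/def2-SVP. This step's barrier is 14.0 kcal/mol at B3LYP-D3(BJ)/def2-SVP and 11.7 kcal/mol at ωB97M-V/def2-TZVP: it moves by -2.3 kcal/mol. For that change the class's median is -2.7 kcal/mol over 65 steps computed alike; eight of ten lie between -3.4 kcal/mol and -2.3 kcal/mol; this step lies at the upper edge of that span. A next step of this class computed alike: its barrier at B3LYP-D3(BJ)/def2-SVP plus the class's median, give or take 0.7 kcal/mol, is what to expect at ωB97M-V/def2-TZVP: it held in eight of ten or more of these steps. This step's own sum, 11.3 kcal/mol, misses its barrier at ωB97M-V/def2-TZVP by 0.4 kcal/mol: within the allowance; with nothing added the two barriers lie 2.3 kcal/mol apart; this step is itself among the 65 steps counted.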